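Which bonds have to be made and broken, label by label, in `C[CH:5]=[C:2]=O.CCC(C)=[C:1]=[O:3]>>CC/C(C)=[C:1]1\[C@H:5](C)[C:2](=O)[O:3]1`?

As drawn, from left to right, this step is a [2+2] cycloaddition of two ketenes to a 4-alkylidene beta-lactone (the diketene type).

Two bonds form: C5-C1 and C2-O3. C5-C2 drops to a single bond, and C1-O3 drops to a single bond. Both pairs of atoms stay linked, so no bond breaks outright.

What are the two molecules? The left-hand one, `C[CH:5]=[C:2]=O`, is a ketene whose end carbon C5 bears one hydrogen and a methyl group. C5 is double-bonded to the central carbon C2, and C2 carries a terminal oxygen. The right-hand one, `CCC(C)=[C:1]=[O:3]`, is also a ketene. Its central carbon C1 is double-bonded to the terminal oxygen O3 and to a carbon bearing a methyl group and an ethyl group.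

Which part of each ketene takes part? In the left-hand ketene it is the C5-C2 double bond, and in the right-hand ketene the C1-O3 double bond. The terminal oxygen on C2 gains no new bond partner, and the double bond from C1 to the carbon bearing the two alkyl groups is present on both sides of the arrow.

What is new in the product, `CC/C(C)=[C:1]1/[O:3][C:2](=O)[C@H:5]1C`? A four-membered ring of C1, C5, C2 and O3 has closed, with O3 as the ring oxygen. C2 is now the carbonyl carbon of the lactone, and C5 is a ring carbon with its hydrogen and methyl group, drawn with a defined configuration. C1 carries the alkylidene group outside the ring.

Counted from the separated molecules: electronic energies, gas phase, geometries from B3LYP-D3(BJ)/def2-SVP throughout. This step's barrier reads 21.6 kcal/mol at M06-2X/def2-TZVP and 20.1 kcal/mol at ωB97M-V/def2-TZVP, a move by -1.5 kcal/mol. Of its class 266 steps are computed alike: for them that move has a median of -0.9 kcal/mol, and eight of ten lie between -1.8 kcal/mol and -0.3 kcal/mol: this step lies inside that span. For a next step of this class computed alike: add the class's median to the barrier at M06-2X/def2-TZVP and allow for 0.9 kcal/mol: so near the sum came to the barrier at ωB97M-V/def2-TZVP in eight of ten or more of these steps. Held against this step: the sum, 20.7 kcal/mol, lies 0.6 kcal/mol from the barrier at ωB97M-V/def2-TZVP, 20.1 kcal/mol: inside the allowance.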